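Bonds to track in `CC(=O)[C:9]1=[CH:8][CH2:1][S:4](=O)(=O)[C:2]1(C)C>>CC(=O)[C:9]([CH:8]=[CH2:1])=[C:2](C)C.O=[S:4]=O`: C1-S4 and C2-S4 break, and both of them belong to S4, which leaves carrying its two oxygens. Nothing new is joined between atoms that were apart; the carbon skeleton keeps every connection it had. What changes on the carbons is the bookkeeping of the double bonds. C1-C8 rises to a double bond, C9-C2 rises to a double bond, and C8-C9 drops to a single bond. The five-membered ring of the reactant, made of S4, C1, C8, C9 and C2, opens into a chain. C2 carries two methyl groups, C9 carries the acetyl group, and both stay where they are.

The step drawn here, read from left to right, is a cheletropic loss of sulfur dioxide from a 3-sulfolene to a diene.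

Two things are open for me here. How high is the saddle point between these two ends, and what is the energy of the separated products against the reactant? And how far do those two numbers differ when the same structures go to other levels?

The saddle point and the minima on both sides were optimised at B3LYP-D3(BJ)/def2-SVP. Every other level below is a single point on those structures, so the atoms stay put and only the energy is new. The level is B3LYP-D3(BJ)/def2-SVP in the gas phase, the energies are given in electronic energy and a barrier is counted from the reactant at its lowest located minimum, unless something else is named.

Start with the optimisation's own level. The calculation gives a barrier of 24.4 kcal/mol at B3LYP-D3(BJ)/def2-SVP in the gas phase, in electronic energy, above the reactant at its lowest located minimum. The two products come with a 15.9 kcal/mol reaction energy at B3LYP-D3(BJ)/def2-SVP in the gas phase, in electronic energy, between the separate, relaxed molecules of the two sides.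

First stop keeps the functional and takes another basis set. The saddle point now carries a barrier of 28.6 kcal/mol at B3LYP-D3(BJ)/def2-TZVP//B3LYP-D3(BJ)/def2-SVP in the gas phase, in electronic energy, above the reactant at its lowest located minimum. On the product side stands an 18.5 kcal/mol reaction energy at B3LYP-D3(BJ)/def2-TZVP//B3LYP-D3(BJ)/def2-SVP in the gas phase, in electronic energy, between the separate, relaxed molecules of the two sides. Noted for later: from B3LYP-D3(BJ)/def2-SVP to B3LYP-D3(BJ)/def2-TZVP//B3LYP-D3(BJ)/def2-SVP the barrier, counted from the reactant at its lowest located minimum, rises by 4.2 kcal/mol; both barriers are in electronic energy in the gas phase.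

Now a different functional, taken with two basis sets in turn. What comes out for the same saddle point? The single point at the first of these yields a barrier of 35.3 kcal/mol at M06-2X/6-31G(d)//B3LYP-D3(BJ)/def2-SVP in the gas phase, in electronic energy, above the reactant at its lowest located minimum. Its product side comes to a 22.1 kcal/mol reaction energy at M06-2X/6-31G(d)//B3LYP-D3(BJ)/def2-SVP in the gas phase, in electronic energy, between the separate, relaxed molecules of the two sides. For the shift, from B3LYP-D3(BJ)/def2-SVP to M06-2X/6-31G(d)//B3LYP-D3(BJ)/def2-SVP the barrier, counted from the reactant at its lowest located minimum, rises by 10.9 kcal/mol; both barriers are in electronic energy in the gas phase.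

Same functional, the other basis set. Here the saddle point stands at a barrier of 35.9 kcal/mol at M06-2X/def2-TZVP//B3LYP-D3(BJ)/def2-SVP in the gas phase, in electronic energy, above the reactant at its lowest located minimum. The products carry a 22.4 kcal/mol reaction energy at M06-2X/def2-TZVP//B3LYP-D3(BJ)/def2-SVP in the gas phase, in electronic energy, between the separate, relaxed molecules of the two sides. Again the shift: from B3LYP-D3(BJ)/def2-SVP to M06-2X/def2-TZVP//B3LYP-D3(BJ)/def2-SVP the barrier, counted from the reactant at its lowest located minimum, rises by 11.5 kcal/mol; both barriers are in electronic energy in the gas phase.

Then the third functional. What do the same two ends look like there? The computed saddle point has a barrier of 36.4 kcal/mol at PBE0-D3(BJ)/def2-TZVP//B3LYP-D3(BJ)/def2-SVP in the gas phase, in electronic energy, above the reactant at its lowest located minimum. With it goes a 29.6 kcal/mol reaction energy at PBE0-D3(BJ)/def2-TZVP//B3LYP-D3(BJ)/def2-SVP in the gas phase, in electronic energy, between the separate, relaxed molecules of the two sides. And the shift for my notes: from B3LYP-D3(BJ)/def2-SVP to PBE0-D3(BJ)/def2-TZVP//B3LYP-D3(BJ)/def2-SVP the barrier, counted from the reactant at its lowest located minimum, rises by 12.0 kcal/mol; both barriers are in electronic energy in the gas phase.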